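`C/[N+:5]([O-:9])=[CH:8]/C1CC1.C[C:3](C(=O)C(F)(F)F)=[CH2:1]`

Five atoms make up the ring in which the bonds change: O9, N5 and C8 of the nitrone, C1 and C3 of the alkene. The reaction as drawn is `C/[N+:5]([O-:9])=[CH:8]/C1CC1.C[C:3](C(=O)C(F)(F)F)=[CH2:1]>>C[N:5]1[O:9][CH2:1][C@:3](C)(C(=O)C(F)(F)F)[C@H:8]1C1CC1`. The step drawn here, read from left to right, is a 1,3-dipolar cycloaddition of a nitrone to an alkene. In the nitrone, N5 carries a methyl group and a formal positive charge, O9 carries a formal negative charge, and C8 carries a hydrogen and a cyclopropyl group. N5 is double-bonded to C8 and singly bonded to O9. In the alkene, C3 carries a methyl group and the trifluoroacetyl group, and C1 is a methylene end joined to C3 by the double bond. Two bonds form, C8-C3 and O9-C1, so the oxygen end of the nitrone is joined to the methylene end of the alkene, and the carbon end of the nitrone to the substituted carbon. C8-N5 drops to a single bond, and C3-C1 drops to a single bond. In the product, N5 keeps its methyl group, C8 keeps the cyclopropyl group, and C3 holds both the methyl group and the trifluoroacetyl group. The transition state treated in the calculation is endo, with the trifluoroacetyl group as the reference group on the alkene, and s-cis at the non-reacting carbonyl group on C3.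

The setting, unless another is named: electronic energy, B3LYP-D3(BJ)/def2-SVP, the gas phase, with a barrier measured from the complex of the two partners. Charges are IAO charges and bond orders are Wiberg bond orders in the IAO basis. The two bonds to watch along the path are C8-C3 and O9-C1. 4% into the stretch of the path in which the bonds change, the electronic energy at B3LYP-D3(BJ)/def2-SVP in the gas phase stands at 2.9 kcal/mol above the complex of the two partners; C8-C3 is 2.98 Å long (bond order 0.03), O9-C1 is 2.31 Å long (0.15). Where does the transition state lie on this path? The transition state lies at 45% of the stretch of the path in which the bonds change. How high is it? The calculation gives a 10.4 kcal/mol barrier above the complex of the two partners, in electronic energy at B3LYP-D3(BJ)/def2-SVP in the gas phase. Beside it stands an 11.3 kcal/mol barrier above the complex of the two partners, in electronic energy at ωB97M-V/def2-TZVP//B3LYP-D3(BJ)/def2-SVP in the gas phase. How far have the two forming bonds come at that point? At the transition state the two forming bonds stand, on average, at 42% of their change in bond order; under 40% counts as early and over 60% as late, so it is central; the per cent of the stretch measures something else, the place on the way. Do C8-C3 and O9-C1 change together or one after the other? Along the path C8-C3 lags behind O9-C1. At what point of the path does each bond reach the midpoint of its change? O9-C1 reaches half of its change at 37% of the stretch of the path in which the bonds change, and C8-C3 reaches half of its change at 71% of that stretch. Along the path the bonds change in one stage. The bond to look at now is C8-C3, between the carbon end of the nitrone and the substituted carbon of the alkene. 76% into the stretch of the path in which the bonds change, the electronic energy at B3LYP-D3(BJ)/def2-SVP in the gas phase stands at 5.1 kcal/mol above the complex of the two partners; C8-C3 is 2.11 Å long (bond order 0.52), O9-C1 is 1.49 Å long (0.87). The point at 76% of that stretch is not the path's end: its energy stands 16.1 kcal/mol above the minimum at the product end of the path. The calculation's balance for the step is a -11.0 kcal/mol reaction energy between the minima at the two ends of the path, in electronic energy at B3LYP-D3(BJ)/def2-SVP in the gas phase.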